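How high is the barrier when the two ring systems of this compound pass each other about the single bond that joins them? The case concerns `[OH:10][c:1]1[c:11](-[c:2]2[c:7]([OH:9])ccc[cH:3]2)[c:8](=[O:6])oc2c1cc(Cl)cc2`, a chlorinated coumarin bearing a phenol ring. Geometries and energies were taken from OrbMol v2, a neural network potential. The drawing holds a benzene ring fused to a lactone ring, with chlorine on the benzene ring, and the lactone ring carries the phenol ring through C11-C2. That bond is the axis of the motion, with the fused pair on one side and the phenol ring on the other. No bond forms or breaks: this is a biaryl-type turn through the plane. The start and the end carry the same drawing. C11 lies in the lactone ring between C1 and C8, and C2 lies in the phenol ring between C3 and C7. Of the four atoms beside the axis, C1 bears a hydroxy group, C8 bears a carbonyl oxygen, C7 bears a hydroxy group and C3 bears a hydrogen. The drawing leaves several matters open. Which atoms meet as the rings pass? How far does the angle between the rings travel? Which contacts tighten on each side? Does anything beyond the phenol ring take part? Is the end level with the start? At the transition state C1 faces C3 and C8 faces C7. The angle between the two ring planes goes from about 50° before the turn to 11° at the transition state and to about 50° after the turn. At the transition state the torsion C1-C11-C2-C7 comes to 169°. Where C1 passes C3, H10···H3 closes to 1.56 Å at the transition state, and where C8 passes C7, O6···H9 closes to 1.59 Å at the transition state. The angle C8-C11-C2 passes from 120° before the turn to 121° at the saddle and to 120° after the turn. The potential aims to copy ωB97M-V in def2-TZVPD. The group joined through C7-O9 turns as well. Barriers count from the starting minimum, as gas-phase electronic energy. The passage described here costs an 18.5 kcal/mol barrier. The path was followed from a single initial conformer. End minus start comes to 0.0 kcal/mol, and the two count as level. The passage with C1 facing C7 was not computed.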